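A: Here is the step as drawn: `COC(=O)[C:9](C(=O)OC)([CH3:8])[O:3][C:5](C)=[O:4]>>COC(=O)[C:9](C(=O)OC)=[CH2:8].C[C:5](=[O:3])[OH:4]`. C9 carries two methyl ester groups, the methyl carbon C8 and the oxygen O3. O3 is joined to C5, the carbonyl carbon of an acetyl group, and the carbonyl oxygen on C5 is O4.

B: Which bonds have to change?

A: H8 moves from C8 to O4, so H8-C8 breaks and H8-O4 forms. C9-O3 breaks as well, and C8-C9 rises to a double bond. O3-C5 rises to a double bond, and C5-O4 drops to a single bond. The reacting atoms form a ring of six atoms at the transition state. As drawn, from left to right, this step is an ester pyrolysis (syn elimination of an acid from a carboxylic or carbonic ester).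

B: How high is the barrier? Does one number serve, or does it move with the kind of energy and the level? And where does the step end?

A: The setting, unless another is named: electronic energy, ωB97M-V/def2-TZVP//B3LYP-D3(BJ)/def2-SVP, the gas phase, with a barrier measured from the reactant at its lowest located minimum. In that setting the calculation finds a 53.6 kcal/mol barrier at ωB97M-V/def2-TZVP//B3LYP-D3(BJ)/def2-SVP in the gas phase, in electronic energy, above the reactant at its lowest located minimum.

B: What comes next?

A: The saddle point now shows a 49.7 kcal/mol barrier at ωB97M-V/def2-TZVP//B3LYP-D3(BJ)/def2-SVP in the gas phase, in electronic energy with zero-point energy, above the reactant at its lowest located minimum.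

B: Enthalpy?

A: That kind of energy brings a 49.5 kcal/mol barrier at ωB97M-V/def2-TZVP//B3LYP-D3(BJ)/def2-SVP in the gas phase, in enthalpy, above the reactant at its lowest located minimum.

B: And free energy?

A: The harmonic treatment yields a 49.5 kcal/mol barrier at ωB97M-V/def2-TZVP//B3LYP-D3(BJ)/def2-SVP in the gas phase, in free energy (harmonic, 1 atm), above the reactant at its lowest located minimum.

B: And at the level of the geometries?

A: The barrier, counted from the reactant at its lowest located minimum, falls by 4.1 kcal/mol when free energy (harmonic, 1 atm) takes the place of electronic energy at B3LYP-D3(BJ)/def2-SVP in the gas phase.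

B: What happens to the soft vibrations?

A: In the treatment of low modes after Grimme, each vibration's entropy lies between that of a harmonic oscillator and that of a free rotor, the softer vibrations sitting closer to the rotor, while zero-point energy and enthalpy stay harmonic. With that treatment the step has a 49.7 kcal/mol barrier at ωB97M-V/def2-TZVP//B3LYP-D3(BJ)/def2-SVP in the gas phase, in free energy (low modes after Grimme, 1 atm), above the reactant at its lowest located minimum.

B: Now the standard state.

A: The harmonic treatment then yields a 49.5 kcal/mol barrier at ωB97M-V/def2-TZVP//B3LYP-D3(BJ)/def2-SVP in the gas phase, in free energy (harmonic, 1 M), above the reactant at its lowest located minimum. The treatment of low modes yields a 49.7 kcal/mol barrier at ωB97M-V/def2-TZVP//B3LYP-D3(BJ)/def2-SVP in the gas phase, in free energy (low modes after Grimme, 1 M), above the reactant at its lowest located minimum.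

B: Keep the geometries and change the level. What comes out?

A: Going from B3LYP-D3(BJ)/def2-SVP to B3LYP/6-31G(d)//B3LYP-D3(BJ)/def2-SVP, in electronic energy in the gas phase, raises the barrier, counted from the reactant at its lowest located minimum, by 1.9 kcal/mol. Next, going from B3LYP-D3(BJ)/def2-SVP to B3LYP-D3(BJ)/def2-TZVP//B3LYP-D3(BJ)/def2-SVP, in electronic energy in the gas phase, moves the barrier, counted from the reactant at its lowest located minimum, by 0.8 kcal/mol: the two values count as about the same. For the third comparison, going from B3LYP-D3(BJ)/def2-SVP to M06-2X/6-311+G(d,p)//B3LYP-D3(BJ)/def2-SVP, in electronic energy in the gas phase, raises the barrier, counted from the reactant at its lowest located minimum, by 8.4 kcal/mol.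

B: Set them side by side.

A: Side by side, with the saddle point and the minima on both sides kept as optimised at B3LYP-D3(BJ)/def2-SVP, the barrier in electronic energy above the reactant at its lowest located minimum in the gas phase comes to 47.5 kcal/mol at B3LYP-D3(BJ)/def2-SVP, 49.4 kcal/mol at B3LYP/6-31G(d), 46.7 kcal/mol at B3LYP-D3(BJ)/def2-TZVP, 55.9 kcal/mol at M06-2X/6-311+G(d,p) and 53.6 kcal/mol at ωB97M-V/def2-TZVP.

B: And where does the step lead?

A: The step has a reaction energy of 2.3 kcal/mol at B3LYP-D3(BJ)/def2-SVP in the gas phase, in electronic energy, between the minima at the two ends of the path. It also has a reaction energy of 4.4 kcal/mol at ωB97M-V/def2-TZVP//B3LYP-D3(BJ)/def2-SVP in the gas phase, in electronic energy, between the minima at the two ends of the path.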